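What can be read off before anything is computed? The three-atom chain `Fc1ccc([C:2]#[N+:1][S-:7])cc1` has a fluorophenyl ring on C2. C2 is triple-bonded to N1, and N1 carries S7 at the far end, with the formal positive charge on N1 and the formal negative charge on S7. The alkyne `C[C:6]#[C:5]Br` has a bromine atom on C5 and a methyl group on C6. Both molecules therefore have two unlike ends, and the drawing alone leaves the pairing open. Three things have to be known: which bonds each path makes, how high each barrier lies, and what differs at the two saddle points.

The fork comes first. One path, named bromo-bearing carbon at sulfur, runs `Fc1ccc([C:2]#[N+:1][S-:7])cc1.C[C:6]#[C:5]Br>>C[c:6]1[c:2](-c2ccc(F)cc2)[n:1][s:7][c:5]1Br`. In it, C2-C6 forms and S7-C5 forms. The other, named bromo-bearing carbon at carbon, runs `Fc1ccc([C:2]#[N+:1][S-:7])cc1.C[C:6]#[C:5]Br>>C[c:6]1[s:7][n:1][c:2](-c2ccc(F)cc2)[c:5]1Br`. In it, C2-C5 forms and S7-C6 forms. Either product is a five-membered ring with sulfur next to nitrogen, and the two products differ in whether bromine or methyl stands on the ring carbon bonded to sulfur.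

Which pairing should come with the lower barrier? The forecaster pictured C2 as the electrophilic end of the dipole and S7 as its soft nucleophilic end. The forecaster reasoned that bromine would leave C6 with the larger share of the occupied pi density and C5 comparatively electron-poor. It reasoned that C2 would seek the electron-richer C6 and that the soft sulfur would close onto the polarizable C5. The forecaster expected that the opposite pairing would carry a penalty. The forecaster expected that the bromo-bearing carbon at sulfur path would have the lower barrier, and it guessed a figure for the gap.

Barriers are counted from the separated molecules; unless something else is named they are given in electronic energy, in the gas phase, at ωB97M-V/def2-TZVP//B3LYP-D3(BJ)/def2-SVP. As to the two paths, the blind forecast that the bromo-bearing carbon at sulfur path would have the lower barrier does not hold: the barrier in electronic energy above the separated molecules at ωB97M-V/def2-TZVP//B3LYP-D3(BJ)/def2-SVP in the gas phase on the bromo-bearing carbon at sulfur path, 14.6 kcal/mol, is higher than that on the bromo-bearing carbon at carbon path, 12.5 kcal/mol. The blind forecast of 1.5 kcal/mol for the gap by which the bromo-bearing carbon at sulfur path would lie below the other, both barriers taken in electronic energy above the separated molecules at ωB97M-V/def2-TZVP//B3LYP-D3(BJ)/def2-SVP in the gas phase, came out 3.6 kcal/mol too large.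

With both barriers named, what can be said of the pair? The bromo-bearing carbon at carbon path is favoured over the bromo-bearing carbon at sulfur path, of the paths computed, and the barrier in electronic energy above the separated molecules at ωB97M-V/def2-TZVP//B3LYP-D3(BJ)/def2-SVP in the gas phase of the bromo-bearing carbon at carbon path lies 2.1 kcal/mol below that of the bromo-bearing carbon at sulfur path. A sceptic asks for a second reading of the same pair, taken from the level that supplied the geometries. The barrier in electronic energy above the separated molecules at B3LYP-D3(BJ)/def2-SVP in the gas phase on the bromo-bearing carbon at carbon path, 8.9 kcal/mol, is lower than that on the bromo-bearing carbon at sulfur path, 11.0 kcal/mol. And what of the products, apart from any barrier? The reaction energy in electronic energy between the separate, relaxed molecules of the two sides at ωB97M-V/def2-TZVP//B3LYP-D3(BJ)/def2-SVP in the gas phase on the bromo-bearing carbon at carbon path, -89.3 kcal/mol, is lower than that on the bromo-bearing carbon at sulfur path, -87.5 kcal/mol.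

What do the two saddle points look like, and how far has each come? Charges are IAO charges and bond orders are Wiberg bond orders in the IAO basis, at B3LYP-D3(BJ)/def2-SVP. The transition state is early in both paths. The optimised structures have C2-C6 at 2.42 Å and S7-C5 at 2.63 Å at the transition state of the bromo-bearing carbon at sulfur path, and C2-C5 at 2.37 Å and S7-C6 at 2.72 Å at the transition state of the bromo-bearing carbon at carbon path. Within each path, does one new bond run in front of the other? S7-C5 and C2-C6 are about equally far along at the transition state of the bromo-bearing carbon at sulfur path, and S7-C6 and C2-C5 are about equally far along at the transition state of the bromo-bearing carbon at carbon path.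

Where, then, do the saddle points differ? The charges are the place to look, atom by atom, beginning at the carbon of the three-atom chain. The charge on C2 at the transition state of the bromo-bearing carbon at sulfur path, 0.11 e, and that at the transition state of the bromo-bearing carbon at carbon path, 0.13 e, are about the same. The two alkyne carbons are next to ask about. One saddle point has a charge of -0.20 e on C5 at the transition state of the bromo-bearing carbon at sulfur path, with a charge of -0.08 e on C6. The other has a charge of -0.26 e on C5 at the transition state of the bromo-bearing carbon at carbon path, with a charge of -0.02 e on C6. Then comes the sulfur end of the chain. The charge on S7 at the transition state of the bromo-bearing carbon at sulfur path, 0.07 e, is more positive than that at the transition state of the bromo-bearing carbon at carbon path, 0.02 e. Does the charge on S7 at the transition state go along with the barrier?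

In this pair the lower barrier in electronic energy above the separated molecules at ωB97M-V/def2-TZVP//B3LYP-D3(BJ)/def2-SVP in the gas phase goes with the less positive charge on S7 at the transition state.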